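First thought on seeing `C[N-:1][N+:7]#[C:2]c1ccc(F)cc1.CC(=O)[C:4]#[CH:5]>>CC(=O)[c:4]1[n:1](C)[n:7][c:2](-c2ccc(F)cc2)[cH:5]1`: two molecules go in and one five-membered ring comes out. The step drawn here, read from left to right, is a 1,3-dipolar cycloaddition of a nitrile imine to an alkyne. Partner A is `C[N-:1][N+:7]#[C:2]c1ccc(F)cc1`, which bears N1, C2 and N7, and partner B is `[CH:5]#[C:4]C(C)=O`, which bears C4 and C5. Reading the drawing the way a synthetic chemist reads any drawing, partner A is a short chain of N1, N7 and C2, with a methyl group on N1 and a fluorophenyl group on C2. Partner B is a triple bond between C4 and C5, with an acetyl group on C4 and a hydrogen on C5. Two bonds must form, C2-C5 and N1-C4. The acetyl group ends up on the ring carbon next to the methylated nitrogen.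

The forecaster reasoned that partner A should be a reactive, high-lying species with a nucleophilic carbon at C2. It judged that the acetyl group should make the triple bond of partner B strongly electron-poor. The forecaster expected the main flow of electrons to run from partner A into the empty orbital of partner B. That orbital should have its largest coefficient on the terminal carbon C5. C2 should then attack C5 as a soft nucleophile. The forecaster reasoned that C4 would be the poorer target for nitrogen, being the carbon with the acetyl group on it. With one reactive partner and one activated partner, the forecaster expected a moderate electronic barrier. It reasoned that the free energy cost would come mainly from bringing two molecules together and freezing their rotations. The forecaster concluded that the transition state should be early, with the forming C2-C5 contact the tighter one and N1-C4 noticeably longer. The forecaster inferred a number for the barrier and a length for each of the two contacts.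

Now to the calculation, starting with the height of the climb. The level is ωB97M-V/def2-TZVP//B3LYP-D3(BJ)/def2-SVP in the gas phase, the energies are given in free energy (harmonic, 1 M) and a barrier is counted from the separated molecules, unless something else is named. One set of structures, the saddle point and the minima on both sides as optimised at B3LYP-D3(BJ)/def2-SVP, gives a barrier in free energy (harmonic, 1 M) above the separated molecules in the gas phase of 7.3 kcal/mol at B3LYP-D3(BJ)/def2-SVP, 10.0 kcal/mol at M06-2X/6-31G(d), 12.7 kcal/mol at ωB97X-D/6-311+G(d,p), 13.9 kcal/mol at ωB97X-D/def2-TZVP and 12.9 kcal/mol at ωB97M-V/def2-TZVP. The blind forecast of 21.0 kcal/mol for the barrier in free energy (harmonic, 1 M) above the separated molecules at ωB97M-V/def2-TZVP//B3LYP-D3(BJ)/def2-SVP in the gas phase lies 8.1 kcal/mol over the calculated value.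

The shape of the path comes next. The path has a single stage. Past the saddle point lies the ring, and the step as a whole comes with a -101.2 kcal/mol reaction energy in free energy (harmonic, 1 M) between the separate, relaxed molecules of the two sides at ωB97M-V/def2-TZVP//B3LYP-D3(BJ)/def2-SVP in the gas phase.

Getting the molecules into position has a price, and the calculation names 6.4 kcal/mol of electronic energy to distort partner A into its transition-state shape at B3LYP-D3(BJ)/def2-SVP in the gas phase. For the other molecule it names 4.2 kcal/mol of electronic energy to distort partner B into its transition-state shape at B3LYP-D3(BJ)/def2-SVP in the gas phase. Set against these stands an electronic interaction energy of -14.8 kcal/mol between the two distorted partners at the transition state at B3LYP-D3(BJ)/def2-SVP in the gas phase.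

Which frontier orbitals do the two molecules bring? Partner A brings the HOMO of partner A at -6.0 eV at B3LYP-D3(BJ)/def2-SVP and the LUMO of partner A at -1.5 eV at B3LYP-D3(BJ)/def2-SVP. Partner B brings the HOMO of partner B at -7.4 eV at B3LYP-D3(BJ)/def2-SVP and the LUMO of partner B at -1.8 eV at B3LYP-D3(BJ)/def2-SVP. The gap from the HOMO of partner B to the LUMO of partner A at B3LYP-D3(BJ)/def2-SVP, 5.9 eV, is larger than the gap from the HOMO of partner A to the LUMO of partner B at B3LYP-D3(BJ)/def2-SVP, 4.2 eV.

Now the geometry of the saddle point, which is what a chemist wants to draw. The optimised structure has a C2-C5 distance of 2.28 Å at the transition state. The forecast of 2.20 Å for C2-C5 is 0.08 Å shorter than the calculated value and counts as a hit. Across the forming ring lies an N1-C4 distance of 2.68 Å. The forecast of 2.50 Å for N1-C4 is 0.18 Å shorter than the calculated value. In the finished ring the path ends with a C2-C5 distance of 1.41 Å at the product end of the path and an N1-C4 distance of 1.37 Å.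

Last comes the electron count at the saddle point. Bond orders are Wiberg bond orders in the IAO basis and charges are IAO charges, at B3LYP-D3(BJ)/def2-SVP. The forming bonds there show C2-C5 with a bond order of 0.25 at the transition state and N1-C4 with a bond order of 0.11. Of the bonds the partners bring in, the same structure has C2-N7 with a bond order of 2.02 and C5-C4 with a bond order of 2.59. Between the partners, partner A has given up 0.16 e of charge at the transition state, and partner B has taken up 0.16 e of charge at the transition state. C2-C5 has covered 17% of the way to its product bond order at the transition state, and N1-C4 has covered 8% of the way to its product bond order. The two forming bonds have made 12% of their change in bond order on average. The blind forecast that the transition state would be early holds: the saddle point is early.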